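`[H]/N=C(/N)[CH:8]=[O:5].C=[C:9](C)[O:6]C`

The bonds to be made and broken, O6-C8, C9-O5 and C9-O6, with C8-O5 beside them, lie in this reaction: `[H]/N=C(/N)[CH:8]=[O:5].C=[C:9](C)[O:6]C>>[H]/N=C(/N)[CH:8]([O:5][C:9](=C)C)[O:6]C`. The steps classed with this one are steps that start from two molecules, taken from a public data set and computed anew; they share one pattern of bonds with it: two carbon-oxygen bonds form, a carbon-oxygen bond breaks and a carbon-oxygen double bond becomes a single bond. For the class it counts which bonds change and which of them share an atom, nothing else in the molecules; no member has more than 10 non-hydrogen atoms. One molecule, `[H]/N=C(/N)[CH:8]=[O:5]`, is a small aldehyde: C8 carries O5 through a double bond, along with one hydrogen and one carbon neighbour. That neighbour is the central carbon of an amidine unit, with an amino group on one side and, on the other, an imine nitrogen bearing hydrogen. The other molecule, `C=[C:9](C)[O:6]C`, is an enol ether. Its reacting carbon, C9, carries a methylene end through a double bond, a methyl group and O6, and O6 bears a methyl group of its own. Neither molecule has a formal charge as drawn. The methoxy group passes from C9 to C8: C9-O6 breaks and O6-C8 forms. C8-O5 drops to a single bond, and O5 takes up the place on C9 through the new bond C9-O5. At the saddle point the reacting atoms form a ring of four atoms, each side of it one of the four bonds named here. The product, `[H]/N=C(/N)[CH:8]([O:6]C)[O:5][C:9](=C)C`, is an acetal at C8, which now bears the methoxy group through O6 and, through O5, the alkenyl group built on C9. Both barriers are electronic energies in the gas phase, counted from the separated molecules, on geometries from B3LYP-D3(BJ)/def2-SVP. This step's barrier reads 57.7 kcal/mol at M06-2X/def2-TZVP and 55.8 kcal/mol at ωB97M-V/def2-TZVP, a move by -1.9 kcal/mol. Among the 102 steps of its class computed alike the median move is -2.1 kcal/mol; between -3.4 kcal/mol and -1.1 kcal/mol lie eight of ten: this step lies inside that span. What carries over to a next step computed alike is the barrier at M06-2X/def2-TZVP plus the class's median, with an allowance of 1.3 kcal/mol, as an estimate of the barrier at ωB97M-V/def2-TZVP: of the steps counted, eight of ten or more bear that out. If nothing is added, this step's barrier at M06-2X/def2-TZVP is 1.9 kcal/mol off the one at ωB97M-V/def2-TZVP; the class's median added gives a sum of 55.6 kcal/mol, 0.2 kcal/mol away: within the allowance. This step is one of the 102 steps counted.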